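`[Au+:4]<-1(<-[C:3](C)#[C:5]1c1cc(ccc1[NH2:1])[C@]12C(N(C([C@H](C1)C2)=O)CC(C)C)=O)<-[C:2]1N(C)C(C)=C(N1C)C`

Look first at what does not change: the bicyclic imide with its isobutyl group on nitrogen, the aryl ring that carries it, and the methyl on C3 are the same on both sides of this step. Here is the step: `[Au+:4]<-1(<-[C:3](C)#[C:5]1c1cc(ccc1[NH2:1])[C@]12C(N(C([C@H](C1)C2)=O)CC(C)C)=O)<-[C:2]1N(C)C(C)=C(N1C)C>>[Au:4](<-[C:2]1N(C(=C(C)N1C)C)C)[C:5]1=[C:3]([NH2+:1]c2c1cc([C@]13C[C@@H](C3)C(N(CC(C)C)C1=O)=O)cc2)C`. The step is the attack of an ortho heteroatom on an aryl alkyne bound to gold. By the drawing, C3-N1 forms while Au4-C3 breaks. The origin of the energies and geometries is the neural network potential OrbMol v2. In the starting complex Au4 carries a tetramethyl imidazolylidene carbene. An arrow in the drawing shows a ligand atom that lends electrons to the metal, and arrows from neighbouring carbons stand for one side-on hold. Read that way, Au4 sits on C3 and C5 of the alkyne at the start, and N1 sits on the aryl carbon next to the one that bears C5. The system is a cation with one charge, treated without a counterion. At the end N1 lies in a five-membered ring fused to the aryl ring, an indole frame with the methyl on C3 and Au4 on C5.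

The forecaster had the structures, the type of step, the method and a remark on the start, and no number. The forecaster reasoned that the carbene, a strong donor, left the gold only a mild acid towards the alkyne, and it pictured a fairly even side-on hold at the start, with real but gentle activation. It took the same electron-rich carbene to stabilise the vinyl gold product, with the metal sliding readily onto C5 as C3 was released. It judged N1 a primary aniline nitrogen whose donor power was only slightly touched by the remote imide-bearing substituent para to it. It saw an endo ring closure, with N1 reaching C3 across a tight five-membered geometry, and a methyl on C3 that hindered the approach a little yet helped carry positive charge there, which favoured the slip of gold towards C5. It placed the barrier in the middle range, mostly from bending the alkyne and losing the nitrogen's conjugation with the ring. It reasoned that the ammonium-like product had lost its lone pair and gained no true aromatic ring until a proton left, which limited the driving force, yet it judged that new sigma bonds replacing a pi bond still pointed mildly downhill. It reasoned that charge transfer to nitrogen made the saddle fairly late, with the metal well on its way towards C5.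

Now the calculation. OrbMol v2 aims to copy ωB97M-V/def2-TZVPD; a small network taught at that level on like steps corrected the electronic energies. The path leads from the side-on complex to the fused ammonium form. Numbers mean gas-phase electronic energy, measured from the starting minimum, save where noted. The step takes a climb of 18.4 kcal/mol in electronic energy to the saddle point and a free energy barrier of 19.6 kcal/mol at 298 K and one atmosphere (Grimme's treatment of low modes). The path was followed from one starting conformer. The guess for the barrier in electronic energy, 14.0 kcal/mol, ended up 4.4 kcal/mol too low. Counted from the start, the final form is 1.2 kcal/mol lower in electronic energy. The free energy of the step at 298 K comes to 3.0 kcal/mol. Thermal terms were taken from the uncorrected potential. Zero-point energy is left out of the electronic energies. For end minus start in electronic energy the guess came to -7.0 kcal/mol, 5.8 kcal/mol too low.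

Take the new bond next. C3-N1 passes from 2.31 Å at the transition state to 1.52 Å at the end. On C3-N1 at the saddle the forecaster said 2.00 Å, which is 0.31 Å too short. Then comes the bond that lets go. Au4-C3 is 2.80 Å at the saddle, against 2.27 Å at the start and 3.10 Å at the end. For Au4-C3 at the saddle point the forecast was 2.70 Å, 0.10 Å too short. Where does the gold travel as N1 comes in? Au4-C5 passes from 2.26 Å at the start to 2.09 Å at the saddle and to 2.05 Å at the end. The angle Au4-C5-C3 is 75° at the start, 111° at the saddle and 131° at the end. The angle C2-Au4-C5 goes from 170° at the saddle point to 174° at the end. Look at the alkyne itself as well. At the saddle point C5-C3 reads 1.26 Å; it is 1.23 Å at the start and 1.33 Å at the end. One last note for your file. Only this one step of the cycle was calculated.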